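Start with the groups, and read them off the reaction as drawn: `N#CC[N:2]=[N+:7]=[N-:3].c1ccc([C:4]#[CH:9])nc1>>N#CC[n:2]1[n:7][n:3][cH:9][c:4]1-c1ccccn1`. As drawn, from left to right, this step is a 1,3-dipolar cycloaddition of an azide to an alkyne.

Take the azide. Its three nitrogens form a chain: N2, N7, N3. N2 is the inner end of that chain, and it carries a methylene group, which in turn carries a cyano group. This reactant is cyanomethyl azide. N7, in the middle, is drawn with a positive formal charge. N3, at the outer end, is drawn with a negative formal charge and has no substituent.

Now the alkyne. What sits on C4? A pyridine ring, joined through the ring carbon next to the ring nitrogen. And what sits on C9? A single hydrogen: C9 is the terminal end of the alkyne.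

Which end of the azide meets which end of the alkyne? Two bonds form, and the labels tell you how they pair up. N2-C4 forms between the substituted nitrogen and the carbon bearing the pyridine ring. N3-C9 forms between the outer nitrogen and the carbon bearing the hydrogen. Nothing breaks. N2-N7 and N7-N3 are drawn as double bonds in the azide, and C4-C9 as a triple bond in the alkyne; each pair of atoms stays joined, with a reduced bond order in the product.

And what do you get? A new five-membered ring of three nitrogens and two carbons. The neighbouring ring atoms N2 and C4 now bear the cyanomethyl group and the pyridine ring, and C9 keeps its hydrogen.

Both barriers are electronic energies in the gas phase, counted from the separated molecules, on geometries from B3LYP-D3(BJ)/def2-SVP.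

Between M06-2X/def2-TZVP and ωB97M-V/def2-TZVP this step's barrier moves by -2.6 kcal/mol: from 18.1 kcal/mol to 15.5 kcal/mol.

The 125 steps of its class computed alike show -2.7 kcal/mol in the median for that change, eight of ten between -3.2 kcal/mol and -2.3 kcal/mol: this step lies inside that span.

What to allow for on a next step of this class computed alike: 0.5 kcal/mol around the barrier at M06-2X/def2-TZVP with the class's median added, as in eight of ten or more of these steps.

For this step the sum is 15.4 kcal/mol and the barrier at ωB97M-V/def2-TZVP 15.5 kcal/mol: 0.1 kcal/mol apart, within the allowance.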